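Around the reacting atoms of this step, `[H]/N=[C:4]([N:1]=[C:7]=O)\[C:8](C)=N\[H]>>[H]/N=[C:8](\C)[C:7](=O)[N:1]=[C:4]=N`, sit an isocyanate group, two imine groups and one methyl group. Steps of two public data sets, computed anew, with the same pattern of forming, breaking and order-changing bonds between the same elements make up its class.

What kind of change is drawn? One molecule gives one molecule: reactant and product are isomers, and neither holds a ring as drawn.

What does each reacting atom bear in the reactant? C4 has three neighbours: the nitrogen of an imine group, joined by a double bond, then N1 and C8, each joined by a single bond. N1 is the nitrogen of the isocyanate group, with a single bond to C4 and a double bond to C7. C7 is the carbon of that same group, with double bonds to N1 and to oxygen. C8 bears the methyl group and the second imine group. Each imine nitrogen carries one hydrogen.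

Which bonds change? The bond C8-C7 forms and C4-C8 breaks. C4-N1 rises to a double bond, and N1-C7 drops to a single bond. C8 keeps its methyl group and its imine group on both sides of the arrow, C4 keeps its imine nitrogen, and C7 keeps its oxygen. Every hydrogen stays on its nitrogen as drawn.

What shape do the reacting atoms take between the two ends? At the saddle point C4, N1, C7 and C8 form a ring of four atoms.

What is new in the product? It holds a carbodiimide unit: C4 now bears two double bonds, one to N1 and one to its imine nitrogen. C7 is now a carbonyl carbon, bearing N1 and C8.

Gas phase, electronic energies, barriers from the minimum at the reactant end of the path; the geometries come from B3LYP-D3(BJ)/def2-SVP. 71.0 kcal/mol at M06-2X/def2-TZVP, 69.7 kcal/mol at ωB97M-V/def2-TZVP: this step's barrier moves by -1.3 kcal/mol between the two. The class's own record, 135 steps computed alike: a median move of +0.7 kcal/mol, eight of ten from -1.7 kcal/mol to +2.5 kcal/mol: this step lies inside that span. In eight of ten or more of these steps the class's median, added to the barrier at M06-2X/def2-TZVP, gave the barrier at ωB97M-V/def2-TZVP to within 2.4 kcal/mol: on a next step of the class computed alike allow for that much. For this step the sum is 71.7 kcal/mol and the barrier at ωB97M-V/def2-TZVP 69.7 kcal/mol: 2.0 kcal/mol apart, within the allowance; taken as it is, the barrier at M06-2X/def2-TZVP misses that at ωB97M-V/def2-TZVP by 1.3 kcal/mol; this step is one of the 135 steps counted.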